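Question: for the ring opening `C[C:1]1([CH:6]=[O:3])N[CH:5]1[OH:8]>>C/[C:1](N[CH:5]=[O:8])=[CH:6]/[OH:3]`, what would one foresee from the structures alone for the barrier, for the two oxygen-hydrogen distances at the saddle point and for the position of the saddle point, and what does the calculation give?

The forecaster pictured the step as a fragmentation of the three-membered ring joined to a proton transfer. It reasoned that the electrons would run around a closed loop through O8, C5, C1, C6, O3 and H8. The forecaster argued that opening the small ring should pay energy back along the path. It thought that the nitrogen next to C5 would support the carbonyl group growing there, and that the same nitrogen would conjugate with the new double bond from C1. The methyl group on C1 was expected to help the forming alkene somewhat. Against these aids the forecaster set a cost: cutting a carbon-carbon single bond while moving a proton between two oxygens should be expensive when nothing catalyses it. From this balance it expected a barrier of middling height, under that of an ordinary fragmentation of this kind on an open chain. The forecaster reasoned that a step leading clearly to lower energy should not have a late saddle point. It expected the proton to be near the midpoint yet still closer to O8, with the carbon-carbon bond already stretched, and it guessed a central transition state.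

Now the answer from the calculation, beginning with what the drawn structures fix. In `C[C:1]1([CH:6]=[O:3])N[CH:5]1[OH:8]` the hydroxyl group on C5 carries H8, and the aldehyde group stands on C1. In `C/[C:1](N[CH:5]=[O:8])=[CH:6]/[OH:3]` the former H8 sits on O3. C1-C5 breaks, O8-H8 breaks and O3-H8 forms. At the saddle point the reacting atoms make a ring of six atoms.

The geometry comes next. The receiving side of the proton transfer has O3-H8 measuring 1.34 Å at the transition state. On this distance, the forecast of 1.28 Å for O3-H8 is 0.06 Å shorter than the calculated value and counts as a hit. The giving side starts from O8-H8 measuring 0.98 Å at the reactant end of the path, and the optimised saddle point has O8-H8 measuring 1.11 Å at the transition state. The forecast of 1.14 Å for O8-H8 is 0.03 Å longer than the calculated value and counts as a hit. The ring bond goes from C1-C5 measuring 1.55 Å at the reactant end of the path to C1-C5 measuring 1.89 Å at the transition state.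

For the energies a convention is needed: unless something else is named, an energy here is an electronic energy at ωB97M-V/def2-TZVP on geometries from B3LYP-D3(BJ)/def2-SVP in the gas phase, and a barrier is counted from the minimum at the reactant end of the path. The reaction ends with a reaction energy of -20.2 kcal/mol in electronic energy between the minima at the two ends of the path at ωB97M-V/def2-TZVP//B3LYP-D3(BJ)/def2-SVP in the gas phase. The climb to the saddle point comes out as a 10.7 kcal/mol barrier in electronic energy above the minimum at the reactant end of the path at ωB97M-V/def2-TZVP//B3LYP-D3(BJ)/def2-SVP in the gas phase. As to its height, the blind forecast of 29.0 kcal/mol for the barrier in electronic energy above the minimum at the reactant end of the path at ωB97M-V/def2-TZVP//B3LYP-D3(BJ)/def2-SVP in the gas phase lies 18.3 kcal/mol over the calculated value.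

There remains the question of how far the bonds have come, and here by bond order is meant the Wiberg bond order in the IAO basis, by charge the IAO charge, at B3LYP-D3(BJ)/def2-SVP. For the proton's new bond, O3-H8 stands at 33% of its change in bond order at the transition state, and for its old one, O8-H8 stands at 32% of its change in bond order. In the ring, C1-C5 stands at 50% of its change in bond order. On average the three forming and breaking bonds stand at 38% of their change in bond order. Regarding the place of the saddle point on the path, the blind forecast that the transition state would be central does not hold: this is an early transition state.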